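Which way round does this nitrone add across the alkyne, and how high is the barrier each way?

Let us begin with what the drawings show, before any energy comes in. In `C/[N+:7]([O-:4])=[CH:9]/c1ccc(F)cc1` C9 carries one hydrogen and the fluorophenyl ring, and it is double-bonded to N7. N7 carries a methyl group and a formal positive charge, and O4 on N7 carries a formal negative charge. In `COC[C:5]#[CH:1]` the triple bond joins two different carbons: C1 bears a hydrogen, and C5 bears the methoxymethyl group.

C9 and O4 are the two ends that must each find a carbon of that triple bond, and there are two ways to pair them. Two bonds form on each path. On the substituted carbon at oxygen path, drawn as `C/[N+:7]([O-:4])=[CH:9]/c1ccc(F)cc1.COC[C:5]#[CH:1]>>COC[C:5]1=[CH:1][C@H:9](c2ccc(F)cc2)[N:7](C)[O:4]1`, C9-C1 forms and O4-C5 forms, and the product is `COCC1=C[C@H](c2ccc(F)cc2)N(C)O1`. On the substituted carbon at carbon path, drawn as `C/[N+:7]([O-:4])=[CH:9]/c1ccc(F)cc1.COC[C:5]#[CH:1]>>COC[C:5]1=[CH:1][O:4][N:7](C)[C@@H:9]1c1ccc(F)cc1`, C9-C5 forms and O4-C1 forms, and the product is `COC[C:5]1=[CH:1][O:4][N:7](C)[C@@H:9]1c1ccc(F)cc1`. Each product has a five-membered ring, and in each C9-N7 drops to a single bond and C1-C5 drops from a triple to a double bond.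

So what should one expect from the structures alone? The forecaster reasoned that the methoxymethyl group would give the triple bond no strong electronic bias, and that the size of the groups would decide. It argued that the aryl-bearing C9 would approach the terminal C1 most easily and that small O4 would sit well on substituted C5. It thought that pairing C9 with C5 would push the fluorophenyl ring and the methoxymethyl chain against each other. The forecaster expected that the substituted carbon at oxygen path would have the lower barrier.

For the energies, unless the sentence names something else, read every energy as electronic energy at ωB97M-V/def2-TZVP on geometries from B3LYP-D3(BJ)/def2-SVP in the gas phase and every barrier as measured from the separated molecules. The blind forecast that the substituted carbon at oxygen path would have the lower barrier does not hold: the barrier in electronic energy above the separated molecules at ωB97M-V/def2-TZVP//B3LYP-D3(BJ)/def2-SVP in the gas phase on the substituted carbon at carbon path, 12.7 kcal/mol, and that on the substituted carbon at oxygen path, 13.5 kcal/mol, are about the same.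

Let us look at the two transition states next. On each path the reacting atoms form a ring of five atoms. By bond order is meant the Wiberg bond order in the IAO basis, by charge the IAO charge, at B3LYP-D3(BJ)/def2-SVP. The optimised structure on the first path we drew shows lengths of 2.16 Å for C9-C1 and 2.09 Å for O4-C5 at the transition state of the substituted carbon at oxygen path. The other optimised structure shows lengths of 2.21 Å for C9-C5 and 2.02 Å for O4-C1 at the transition state of the substituted carbon at carbon path.

How far along are these bonds? At the transition state of the substituted carbon at carbon path, O4-C1 and C9-C5 are about equally far along. The transition state is early in both paths.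

Now put the two barriers side by side: the barrier in electronic energy above the separated molecules at ωB97M-V/def2-TZVP//B3LYP-D3(BJ)/def2-SVP in the gas phase of the substituted carbon at oxygen path and that of the substituted carbon at carbon path lie 0.8 kcal/mol apart, which counts as about the same. The substituted carbon at carbon path and the substituted carbon at oxygen path lie too close to name a winner.

Then we can turn to the charges, beginning with the two atoms of the starting molecule that form new bonds. The two paths are about the same in the charge on C9 and the charge on O4, all at the transition state. The alkyne carbons come next, and the calculation has C1 with a charge of -0.27 e at the transition state of the substituted carbon at oxygen path and C5 with a charge of 0.01 e. For the rival pairing it has C5 with a charge of -0.12 e at the transition state of the substituted carbon at carbon path and C1 with a charge of -0.14 e.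

What about the two products? The reaction energy in electronic energy between the separate, relaxed molecules of the two sides at ωB97M-V/def2-TZVP//B3LYP-D3(BJ)/def2-SVP in the gas phase on the substituted carbon at carbon path, -48.5 kcal/mol, and that on the substituted carbon at oxygen path, -48.4 kcal/mol, are about the same.

One last look at the barriers, this time from the method that supplied the geometries: the barrier in electronic energy above the separated molecules at B3LYP-D3(BJ)/def2-SVP in the gas phase on the substituted carbon at oxygen path, 9.4 kcal/mol, is higher than that on the substituted carbon at carbon path, 7.8 kcal/mol.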